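A single atom separates the two reactions: the ketene `O=[C:6]=[CH:8]F` carries fluorine on C8, and the ketene `O=C=CCl` carries chlorine in that place. The aldehyde `[O:1]=[CH:2]c1ccc(C(F)(F)F)cc1` is the partner in both. Each product is drawn as a four-membered ring.

Where does the change sit relative to the reacting atoms? C8-C2 forms and C6-O1 forms, while C8-C6 drops to a single bond and C2-O1 drops to a single bond. The halogen stands on C8, an atom that gains a bond.

A sceptic has some plain matters to settle here. Does the exchange alter the barrier, and by how much? Does it touch the bond at C8 alone, or does it reach C6-O1 as well? Does it alter where the step ends? A drawing answers none of these.

The barrier is the thing to ask about, and every energy needs a stated convention: barriers are counted from the separated molecules; unless something else is named they are given in electronic energy, in the gas phase, at ωB97M-V/def2-TZVP//B3LYP-D3(BJ)/def2-SVP. What, then, does the exchange of halogen do? In the calculation, going from the fluoro member to the chloro member raises the barrier in electronic energy above the separated molecules at ωB97M-V/def2-TZVP//B3LYP-D3(BJ)/def2-SVP in the gas phase by 5.8 kcal/mol, from 13.0 kcal/mol to 18.8 kcal/mol.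

The next thing to know is what each transition state looks like. For that, the changes in bonding have to be put on a scale, and the bond orders are of Wiberg's kind, in the IAO basis, at B3LYP-D3(BJ)/def2-SVP.

The halogen sits on C8, and the bond to ask about next is C8-C2. How far has it come in each member, and how far have the two forming bonds come on average? The two members are about the same in the mean share of their change in bond order that the two forming bonds have made and the share of its change in bond order that C8-C2 has made, all at the transition state.

The other forming bond joins C6, the neighbour of C8, to O1 of the aldehyde. Has it come equally far in the two members? In the optimised structures, the share of its change in bond order that C6-O1 has made at the transition state of the chloro member, 47%, is larger than that at the transition state of the fluoro member, 40%.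

A share for each member leaves open how the two forming bonds stand to one another. Within the chloro member, which of them has come further? At the transition state of the chloro member, C8-C2 is less advanced than C6-O1. How evenly do the bonds change in each member? The calculation finds that the synchronicity at the transition state of the fluoro member, 0.69, is larger than that at the transition state of the chloro member, 0.63. And where on the path does each transition state lie? The transition state is early in both members.

One question from the start remains: where does the step end? For the closed ring, the computed comparison is that the reaction energy in electronic energy between the separate, relaxed molecules of the two sides at ωB97M-V/def2-TZVP//B3LYP-D3(BJ)/def2-SVP in the gas phase for the fluoro member, -41.6 kcal/mol, is lower than that for the chloro member, -34.7 kcal/mol.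

Finally, how much hangs on the method used for the energies? A second reading of the barriers stands beside the first: the barrier in electronic energy above the separated molecules at B3LYP-D3(BJ)/def2-SVP in the gas phase for the chloro member, 12.6 kcal/mol, is higher than that for the fluoro member, 7.7 kcal/mol.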